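`C/[CH:5]=[N+:4](/C)[O-:3].N#CC[N:2]=[CH2:9]`

A methyl group sits on C5 of the nitrone and another on N4, and a cyanomethyl group sits on N2 of the imine: `C/[CH:5]=[N+:4](/C)[O-:3].N#CC[N:2]=[CH2:9]>>C[C@H:5]1[N:4](C)[O:3][CH2:9][N:2]1CC#N`. As drawn, from left to right, this step is a 1,3-dipolar cycloaddition of a nitrone to an imine. The nitrone `C/[CH:5]=[N+:4](/C)[O-:3]` has a double bond between C5 and N4, with the formal positive charge on N4 and the formal negative charge on O3, and C5 also bears one hydrogen. The imine `N#CC[N:2]=[CH2:9]` has a double bond between N2 and C9, and C9 is a methylene end. Two bonds form: C5-N2 joins the carbon of the nitrone to the nitrogen of the imine, and O3-C9 joins the oxygen of the nitrone to the methylene end. C5-N4 drops to a single bond, and N2-C9 drops to a single bond. At the saddle point the reacting atoms form a ring of five atoms, and the arrangement there is exo. New in the product `C[C@H:5]1[N:4](C)[O:3][CH2:9][N:2]1CC#N` is the ring of C5, N4, O3, C9 and N2, which carries no formal charge; C5 is now a stereocentre, and C9 stands between O3 and N2. In this class two molecules meet at the saddle point; level, geometries and harmonic frequencies: B3LYP-D3(BJ)/def2-SVP, gas phase; both barriers count from the separated molecules. Vibrations keep half a quantum each even at absolute zero: the zero-point energy; its change on the way to the saddle point goes into the barrier. This step's barrier goes from 9.2 kcal/mol in electronic energy to 11.3 kcal/mol with zero-point energy: by +2.1 kcal/mol. The class is counted over 64 steps: their median correction is +2.0 kcal/mol, and four in five of them fall between +1.6 kcal/mol and +2.2 kcal/mol; the step told here lies inside that range. Adding 2.0 kcal/mol to the electronic barrier of each of these steps gave the one with zero-point energy to within 0.4 kcal/mol in at least four cases in five: the margin to keep. Tried on this step: 9.2 kcal/mol and 2.0 kcal/mol add up to 11.2 kcal/mol; the calculation gives 11.3 kcal/mol: 0.1 kcal/mol off, inside the margin.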